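Which bonds have to change in `N#C[C:7]1(C#N)[CH2:4][N:9]1c1ccc(OC(F)(F)F)cc1>>N#C[C-:7](C#N)[N+:9](c1ccc(OC(F)(F)F)cc1)=[CH2:4]`? C7-C4 breaks, and the three-membered ring is lost. N9-C4 rises to a double bond. Both sides hold the same atoms, so this is a change within one molecule.

What stays in place? N9 keeps its bond to C7 and its phenyl ring, which carries the trifluoromethoxy group. C7 keeps both cyano groups, and C4 keeps its two hydrogens. In the drawn product, C7 has three bonds left, one to N9 and one to each cyano carbon. It bears a formal negative charge, N9 bears a formal positive charge, and the molecule as a whole stays neutral.

The step drawn here, read from left to right, is a ring opening of an aziridine to an azomethine ylide.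

Where do the structures of this step come from? The saddle point and the minima on both sides were optimised at B3LYP-D3(BJ)/def2-SVP in the gas phase. Two further levels, PBE0-D3(BJ)/def2-TZVP and ωB97X-D/6-311+G(d,p), enter as single points on those same geometries.

That leaves two open questions. What does going to each of these levels do to the barrier of the ring opening? And how high is the barrier at each of them?

Energies are given in electronic energy at B3LYP-D3(BJ)/def2-SVP in the gas phase, unless something else is named, and a barrier is counted from the reactant at its lowest located minimum.

Take the two further levels in the order just named. Set against B3LYP-D3(BJ)/def2-SVP, PBE0-D3(BJ)/def2-TZVP//B3LYP-D3(BJ)/def2-SVP raises the barrier, counted from the reactant at its lowest located minimum, by 4.5 kcal/mol, both in electronic energy in the gas phase. Turning to the remaining level, set against B3LYP-D3(BJ)/def2-SVP, ωB97X-D/6-311+G(d,p)//B3LYP-D3(BJ)/def2-SVP raises the barrier, counted from the reactant at its lowest located minimum, by 6.3 kcal/mol, both in electronic energy in the gas phase.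

With both shifts stated, what are the barriers themselves? In the calculation, keeping the structures of the saddle point and of the minima on both sides as B3LYP-D3(BJ)/def2-SVP gave them, the barrier in electronic energy above the reactant at its lowest located minimum in the gas phase is 24.5 kcal/mol at B3LYP-D3(BJ)/def2-SVP, 29.0 kcal/mol at PBE0-D3(BJ)/def2-TZVP and 30.9 kcal/mol at ωB97X-D/6-311+G(d,p).

The saddle point is one question and the two ends of the step are another. Where does the open structure, with its formal charges on N9 and C7, lie relative to the closed ring? For these two molecules the calculation finds a reaction energy in electronic energy between the separate, relaxed molecules of the two sides at B3LYP-D3(BJ)/def2-SVP in the gas phase that comes to -1.3 kcal/mol. Next comes a reaction energy in electronic energy between the separate, relaxed molecules of the two sides at PBE0-D3(BJ)/def2-TZVP//B3LYP-D3(BJ)/def2-SVP in the gas phase that comes to 3.0 kcal/mol. The third value is a reaction energy in electronic energy between the separate, relaxed molecules of the two sides at ωB97X-D/6-311+G(d,p)//B3LYP-D3(BJ)/def2-SVP in the gas phase that comes to 5.5 kcal/mol.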